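Note to self, bonds first. In `C[CH:8]=[N+:9]=[N-:1].CS[C:5]1=[CH:2]C(=O)C=CC1=O>>CS[C@:5]12C(=O)C=CC(=O)[C@H:2]1[C@@H:8](C)[N:9]=[N:1]2`, C8-C2 forms and N1-C5 forms. C8-N9 drops to a single bond, and C2-C5 drops to a single bond.

Left side, the small molecule. C8 carries a methyl group and one hydrogen, N9 is the middle nitrogen with the formal plus charge, and N1 is the terminal nitrogen with the formal minus charge.

The other molecule is a six-membered ring with two carbonyl groups and two carbon-carbon double bonds. One of those double bonds is C2-C5. C5 carries the methylthio group, C2 carries a hydrogen, and each of the two is joined to a carbonyl carbon.

Right side. C8 is bonded to C2 and N1 to C5, so a new five-membered ring runs through C5, C2, C8, N9 and N1, and it shares C2-C5 with the old six-membered ring. N9 stays bonded to both C8 and N1. The methyl group on C8 and the methylthio group on C5 stay where they are. C2, C5 and C8 each have four different neighbours on this side.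

As drawn, from left to right, this step is a 1,3-dipolar cycloaddition of a diazo compound to an alkene.

Ground rules for the numbers: unless something else is named, an energy here is an electronic energy at B3LYP-D3(BJ)/def2-SVP in the gas phase and a barrier is counted from the complex of the two partners. Also, by bond order is meant the Wiberg bond order in the IAO basis.

On to the path, watching C8-C2 and N1-C5. The point at 24% of the stretch of the path in which the bonds change has an electronic energy at B3LYP-D3(BJ)/def2-SVP in the gas phase of 10.5 kcal/mol above the complex of the two partners, with 2.29 Å for C8-C2 (bond order 0.24), 2.50 Å for N1-C5 (0.14).

Where does the transition state lie? The transition state comes at 36% of the stretch of the path in which the bonds change.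

How high does it stand? The calculation gives a 12.1 kcal/mol barrier in electronic energy above the complex of the two partners at B3LYP-D3(BJ)/def2-SVP in the gas phase. Recomputed on that geometry, the climb comes out as a 12.6 kcal/mol barrier in electronic energy above the complex of the two partners at ωB97M-V/def2-TZVP//B3LYP-D3(BJ)/def2-SVP in the gas phase.

How far have the forming bonds come at that point? At the transition state the two forming bonds stand, on average, at 33% of their change in bond order; under 40% counts as early and over 60% as late, so it is early; the per cent of the stretch measures something else, the place on the way.

Which of C8-C2 and N1-C5 has come further there? C8-C2 is further along than N1-C5 at the transition state.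

Do the two change together, or one after the other? Along the path C8-C2 changes before N1-C5.

And where on the stretch does each one reach its midpoint? C8-C2 is half changed at 40% of the stretch of the path in which the bonds change, and N1-C5 is half changed at 65% of that stretch. Along the path the bonds change in one stage.

Back to C8-C2 and N1-C5. The point at 98% of the stretch of the path in which the bonds change has an electronic energy at B3LYP-D3(BJ)/def2-SVP in the gas phase of 12.0 kcal/mol below the complex of the two partners, with 1.57 Å for C8-C2 (bond order 0.93), 1.65 Å for N1-C5 (0.84).

The path goes on beyond the point at 98% of that stretch: the energy there is still 3.0 kcal/mol above the minimum at the product end of the path. The calculation gives a -15.0 kcal/mol reaction energy in electronic energy between the minima at the two ends of the path at B3LYP-D3(BJ)/def2-SVP in the gas phase. For steps of this kind the more reliable ωB97M-V/def2-TZVP puts the reaction energy about 8 kcal/mol lower than B3LYP-D3(BJ)/def2-SVP does, which would make it about -23 kcal/mol for this step.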